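`C[C:2](=[CH2:6])[CH2:8][S@:9](C)=[N:1]C(=O)c1c(F)c(F)c(F)c(F)c1F`

Notes on this one, groups first. On the left, S9 carries a methyl group and C8, and it is drawn with a double bond to N1. N1 carries the acyl group: a carbonyl carbon joined to a benzene ring with five fluorines. C8 is a methylene carbon joined to C2, and C2 bears a methyl group and a double bond to the methylene end C6. The reactant is `C[C:2](=[CH2:6])[CH2:8][S@:9](C)=[N:1]C(=O)c1c(F)c(F)c(F)c(F)c1F`, and the product is `C[C:2]([CH2:6][N:1](C(=O)c1c(F)c(F)c(F)c(F)c1F)[S:9]C)=[CH2:8]`. The step drawn here, read from left to right, is a [2,3] rearrangement of an allyl sulfilimine to an N-allyl sulfenamide. On the product side, N1 has three single bonds: to C6, to sulfur and to the carbonyl carbon, and it is an amide nitrogen that also bears sulfur. C6-N1 is the new bond. C8-S9 is lost. S9 in the product has two neighbours, N1 and its methyl group, and the bond between sulfur and nitrogen is drawn single there. C2-C8 rises to a double bond, and C6-C2 drops to a single bond. C8 is now the methylene end of the alkene, with C2 as its one carbon neighbour, while C6 is a methylene carbon between C2 and N1. S9 is drawn with a defined configuration in the reactant, and the product as drawn has no stereocentre at sulfur. Electronic energies in the gas phase are used throughout; the geometries come from B3LYP-D3(BJ)/def2-SVP and stay the same at both levels; a reaction energy is the difference between the reactant and the product, each at its lowest located minimum. This step's reaction energy reads -20.9 kcal/mol at M06-2X/def2-TZVP and -20.3 kcal/mol at ωB97M-V/def2-TZVP: a shift of +0.6 kcal/mol. In this class, with 70 steps counted, the shift has a median of +1.2 kcal/mol, eight of ten from +0.4 kcal/mol to +1.8 kcal/mol; this step, one of those counted, lies inside that span. For a further step of this class, the estimate of the reaction energy at ωB97M-V/def2-TZVP is the value at M06-2X/def2-TZVP plus 1.2 kcal/mol; 0.8 kcal/mol is the margin, as far as that span reaches from the median; the margin tells how well the one level can stand in for the other in this class, not how accurate either is; the margin, 0.8 kcal/mol, is more than half of the median's 1.2 kcal/mol: the rule tells which way the reaction energy shifts rather than by how much. On this step: -20.9 kcal/mol plus 1.2 kcal/mol gives -19.7 kcal/mol, where ωB97M-V/def2-TZVP gives -20.3 kcal/mol, a gap of 0.6 kcal/mol, inside the margin; without the median shift the gap is the same, 0.6 kcal/mol.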